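The first thought on seeing `COC(=O)[C:8](C(C)=O)=[N+:3]=[N-:6].C[C:2]#[C:9]c1ncco1>>COC(=O)[C@:8]1(C(C)=O)[N:3]=[N:6][C:9](c2ncco2)=[C:2]1C` goes to the diazo carbon, which carries both an ester group and an acetyl group. As drawn, from left to right, this step is a 1,3-dipolar cycloaddition of a diazo compound to an alkyne. Partner A is `COC(=O)[C:8](=[N+:3]=[N-:6])C(C)=O`, which bears N3, N6 and C8, and partner B is `C[C:2]#[C:9]c1ncco1`, which bears C2 and C9. As drawn, C8 is the carbon end of the diazo unit and N6 is its terminal nitrogen. The triple bond of partner B has a methyl group on C2 and an oxazole ring on C9. The product joins C8 to C2 and N6 to C9, and this closes a five-membered ring of C8, N3, N6, C9 and C2. That ring keeps a double bond between C2 and C9 and another between N3 and N6, and C8 ends up as a quaternary carbon bearing both carbonyl groups.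

The forecaster reasoned that the two carbonyl groups would drain electron density from C8 and make the dipole a poor nucleophile at carbon. It reasoned that the methyl group on C2 would be a mild donor and that the oxazole ring would conjugate with the triple bond. The forecaster judged both partners to be moderately deactivated in the normal sense. The forecaster expected a balanced, mostly synchronous pair of bond formations, and it judged the barrier from that picture alone. The two acyl groups on C8 and the methyl group on C2 should hold the carbon-carbon bond back. The forecaster expected C8-C2 to be the longer of the two forming bonds, with N6-C9 somewhat shorter. The forecaster assumed that the reacting carbons would still be only modestly pyramidalised at that point and that the triple bond would retain much of its character. A transition state roughly midway along the path should result, neither early nor late.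

Turning to the calculation, the path has a single stage, and the saddle point on it has a single imaginary frequency of 410i cm-1. How high does the saddle point stand? Energies are given in electronic energy at ωB97M-V/def2-TZVP//B3LYP-D3(BJ)/def2-SVP in the gas phase and a barrier is counted from the complex of the two partners, unless something else is named. The climb comes out as a 29.7 kcal/mol barrier at ωB97M-V/def2-TZVP//B3LYP-D3(BJ)/def2-SVP in the gas phase, in electronic energy, above the complex of the two partners. The blind forecast of 21.0 kcal/mol for the barrier in electronic energy above the complex of the two partners at ωB97M-V/def2-TZVP//B3LYP-D3(BJ)/def2-SVP in the gas phase came out 8.7 kcal/mol too low. Beyond the saddle point lies the product, with a reaction energy of -37.5 kcal/mol at ωB97M-V/def2-TZVP//B3LYP-D3(BJ)/def2-SVP in the gas phase, in electronic energy, between the minima at the two ends of the path.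

The optimised saddle point has C8-C2 measuring 2.30 Å at the transition state. For this distance, the forecast of 2.35 Å for C8-C2 came out 0.05 Å too long, which counts as a hit. The other forming bond shows N6-C9 measuring 2.16 Å. The forecast of 2.25 Å for N6-C9 came out 0.09 Å too long, which counts as a hit. In the product the ring is closed, with C8-C2 measuring 1.50 Å at the product end of the path and N6-C9 measuring 1.42 Å. The motion across the saddle point divides between the two distances: C8-C2 makes up 55% of the stretching of the two forming bonds in the imaginary mode, and N6-C9 makes up 45% of the stretching of the two forming bonds in the imaginary mode.

For the electrons, bond orders are Wiberg bond orders in the IAO basis and charges are IAO charges, at B3LYP-D3(BJ)/def2-SVP. Between the partners, partner A has given up 0.03 e of charge at the transition state, and partner B has taken up 0.03 e of charge at the transition state. The atom C8 carries -0.16 e on C8 at the reactant end of the path, against -0.08 e on C8 at the transition state. The atom N6 carries -0.06 e on N6 at the reactant end of the path, against -0.02 e on N6 at the transition state. Of the new bonds at the saddle point, the bond order of C8-C2 at the transition state, 0.27, and that of N6-C9, 0.32, are about the same. Within the partners, the saddle point has a bond order of 1.20 for C8-N3 at the transition state, a bond order of 2.33 for C2-C9 and a bond order of 2.30 for N3-N6. Along the path, C8-C2 has covered 28% of the way to its product bond order, and N6-C9 has covered 29% of the way to its product bond order. The two forming bonds have made 28% of their change in bond order on average. On the position of the saddle point along the path, the blind forecast that the transition state would be central does not hold: the saddle point is early.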